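`CC[C@H:8]([CH2:1]C(F)(F)F)[O:2][C:6](SC)=[S:5]>>CC/[CH:8]=[CH:1]/C(F)(F)F.CS[C:6](=[O:2])[SH:5]`

`CC[C@@H:8]([CH2:1]C(=O)C(F)(F)F)[O:2][C:6](SC)=[S:5]>>CC/[CH:8]=[CH:1]/C(=O)C(F)(F)F.CS[C:6](=[O:2])[SH:5]`

Each of the two reactions drawn here, read from left to right, is a Chugaev elimination.

The trifluoromethyl member and the trifluoroacetyl member share one reacting core. Each reactant is a xanthate ester: the secondary carbon C8 carries an ethyl group, a hydrogen and the oxygen O2, and O2 is bonded to the thiocarbonyl carbon C6, which bears the double-bonded sulfur S5 and a methylsulfanyl group. C8 is a stereocentre. Its neighbour C1 carries H1. In both members, H1-S5 forms, while H1-C1 and C8-O2 break. The C1-C8 bond rises to a double bond, the O2-C6 bond rises to a double bond, and the C6-S5 bond drops to a single bond. The atoms H1, S5, C6, O2, C8 and C1 make up the ring of six reacting atoms at the transition state.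

The one group that is changed stands on C1 itself, an atom that loses its bond to H1 and ends in the new double bond. In the trifluoromethyl member this group is a carbon with three fluorine atoms; in the trifluoroacetyl member it is a ketone carbonyl whose carbon is bonded to C1 and to a trifluoromethyl group.

Each reaction gives two molecules. One is an alkene with C1 and C8 as its double-bonded carbons, the ethyl group on C8 trans to the group on C1. The other, common to both members, has C6 double-bonded to O2 and carrying the methylsulfanyl group and S5, with the former H1 now on S5.

The barriers are given in electronic energy, in the gas phase; a gap is called only where it is larger than 1.0 kcal/mol; for either member a barrier is the height above the reactant at its lowest located minimum; each structure is the one optimised at B3LYP-D3(BJ)/def2-SVP, whatever the level of its energy.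

At B3LYP-D3(BJ)/def2-SVP the calculation gives 37.4 kcal/mol for the trifluoromethyl member and 31.9 kcal/mol for the trifluoroacetyl member; the trifluoroacetyl member's is the lower by 5.5 kcal/mol.

At ωB97M-V/def2-TZVP one finds a barrier of 42.0 kcal/mol for the trifluoromethyl member and of 36.6 kcal/mol for the trifluoroacetyl member; the trifluoroacetyl member's is the lower by 5.4 kcal/mol.

The trifluoromethyl member's barrier moves by +4.6 kcal/mol from B3LYP-D3(BJ)/def2-SVP to ωB97M-V/def2-TZVP, the trifluoroacetyl member's by +4.7 kcal/mol; the gap between the two, counted as the trifluoroacetyl member's barrier less the trifluoromethyl member's, changes from -5.5 kcal/mol to -5.4 kcal/mol, by 0.1 kcal/mol.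

Over 118 counted pairs, made of 132 reactions of this class, a single barrier moves by a median of 5.8 kcal/mol, the gap of a pair by a median of 0.8 kcal/mol, signs left aside; eight of ten gaps stay within 1.5 kcal/mol; of the 85 pairs whose gap is called at B3LYP-D3(BJ)/def2-SVP, the order at ωB97M-V/def2-TZVP is the same in 64, the reverse in 1 and too close to call in 20; this pair is one of those counted.

For a further pair of this class, the gap at B3LYP-D3(BJ)/def2-SVP carries over to ωB97M-V/def2-TZVP as it is, within 1.5 kcal/mol in eight cases of ten; a barrier by itself moves by 5.8 kcal/mol in the median, at least twice as far as a gap (0.8 kcal/mol); the 1.5 kcal/mol comes from the spread of the gaps' moves and says nothing of the error of either level.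

For this pair the gap's move is 0.1 kcal/mol: within the 1.5 kcal/mol that covers eight cases of ten; the order of the two holds, with the trifluoroacetyl member the lower at B3LYP-D3(BJ)/def2-SVP as at ωB97M-V/def2-TZVP.

How often such an estimate holds was counted on some computed cases of the class; for further cases it may hold less often.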